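How high is the barrier to turning each of these amides about its carbon-nitrogen bond? Begin with the drawings: `c1nnc(N2CCNCC2)[c:4]([NH:2][C:6](=[O:5])c2[n:1]c(sc2)N2Cc3ccc(OC)cc3C2=O)c1`, compound P, and `c1c2[nH]c([n:7]c2ccc1)[S:11][CH2:9][C:8]([NH:13][c:10]1sc([N+]([O-])=O)cn1)=[O:12]`, compound Q. In each the step is a turn around the bond from carbon to nitrogen in an N-aryl amide. The bond to follow is C6-N2 in the first drawing and C8-N13 in the second. The moving parts are alike in this respect: a carbonyl carbon is bonded to a nitrogen that carries a hydrogen and an aromatic ring. They differ in what surrounds that core. In compound P, C6 sits directly on a thiazole ring, with N1 in that ring beside the point of attachment, and N2 bears a pyridazine ring with a piperazine ring on the neighbouring carbon. In compound Q, C8 bears the methylene C9, which leads through S11 to a benzimidazole ring holding N7, and N13 bears a nitrothiazole ring at C10. Farther out, the thiazole ring of compound P carries a lactam fused to a methoxybenzene ring. The ring nitrogens to watch are N1 against H2 and N7 against H13.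

Both geometries and energies rest on a neural network potential named OrbMol v2. Take compound P first. At the outset C4 of compound P stands on the side of O5, and at the finish H2 does. C6-N2 of compound P moves from 1.37 Å through 1.45 Å at the top to 1.38 Å. At the top H2···N1 of compound P comes to 2.8 Å; it is 2.2 Å at the outset and 3.8 Å at the finish. The group joined through N2-C4 of compound P turns as well. The scale is gas-phase electronic energy, from the starting form. The result is a climb of 15.4 kcal/mol to the saddle point for compound P. A single starting conformer stands behind each barrier. Counted from the start, the final form of compound P is 10.4 kcal/mol higher. The potential stands in for ωB97M-V/def2-TZVPD.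

Turn now to compound Q. At the outset C10 of compound Q stands on the side of O12, and at the finish H13 does. C8-N13 of compound Q moves from 1.36 Å through 1.45 Å at the top to 1.39 Å. C8-O12 of compound Q moves from 1.21 Å through 1.19 Å at the top to 1.21 Å. The total of the bond angles around N13 of compound Q goes from 360° at the outset to about 345° at the top and to 358° at the finish. At the top the torsion angle O12-C8-N13-H13 of compound Q comes to 106°; it is about 180° at the outset and about 5° at the finish. At the top the torsion angle O12-C8-N13-C10 of compound Q comes to -119°; it is about 0° at the outset and about 165° at the finish. At the top C10 and H13 of compound Q straddle the carbonyl plane and lean away from O12. The contact H13···N7 of compound Q is 1.9 Å at the outset, 2.3 Å at the top and 3.8 Å at the finish. C8-C9 of compound Q turns as well on the way. At the outset the dihedral angle O12-C8-C9-S11 of compound Q is about -105°, at the top -51°, at the finish about -45°. That path carries a 20.7 kcal/mol barrier for compound Q, alongside a return barrier of compound Q of 8.8 kcal/mol. The step of compound Q ends 11.9 kcal/mol above its start. A single saddle point was computed for each molecule, and more may exist. Set the answers side by side. The barrier of compound Q is 5.3 kcal/mol higher than that of compound P. Read that gap with both drawings in view. The molecules differ in more than the groups beside the axis.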